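In `COC(=O)[C:1]#[N+:7][S-:3].[CH:4]#[CH:6]>>COC(=O)[c:1]1[n:7][s:3][cH:6][cH:4]1` two bonds have to be made, C1-C4 and S3-C6, and no bond has to be broken outright.

As drawn, from left to right, this step is a 1,3-dipolar cycloaddition of a nitrile sulfide to an alkyne.

What is the nitrile sulfide? In `COC(=O)[C:1]#[N+:7][S-:3]` three atoms form a chain, C1, N7 and S3. C1 is joined to N7 by a triple bond, and S3 is attached to N7 by a single bond. N7 carries a formal positive charge and S3 a formal negative charge. S3 is the end of the chain and bears nothing else, and N7 bears no substituent.

What sits on the carbon end? C1 carries the methyl ester group, attached through the carbonyl carbon. That group is the sole substituent in the whole reaction.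

What is the alkyne? `[CH:4]#[CH:6]` has two carbons, C4 and C6, joined by a triple bond. Each bears one hydrogen, and the labels alone tell the two ends apart.

Which ends meet? The two ends of the chain are C1 and S3, and the two carbons of the alkyne are C4 and C6. C1 is joined to C4, and S3 is joined to C6.

What becomes of the two triple bonds? C1-N7 drops to a double bond in a drawing with localised bonds. C4-C6 drops to a double bond in the same drawing.

What is new in the product? `COC(=O)[c:1]1[cH:4][cH:6][s:3][n:7]1` holds a five-membered ring made of C1, N7, S3, C6 and C4. C1 bears the ester group, C4 and C6 keep one hydrogen each, and S3 now bears C6. The formal charges on N7 and S3 are gone.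

Counted from the separated molecules; in this class two molecules meet at the saddle point; all at B3LYP-D3(BJ)/def2-SVP in the gas phase, the geometries and harmonic frequencies too. The energy that vibrations keep at absolute zero, the zero-point energy, differs between starting point and saddle point: that difference is added. This reaction's barrier: 2.7 kcal/mol in electronic energy, 3.4 kcal/mol with zero-point energy; the correction is +0.7 kcal/mol. In the 337 reactions counted for this class the median correction is +0.5 kcal/mol, four in five from +0.3 kcal/mol to +0.8 kcal/mol. A margin of 0.3 kcal/mol around the electronic barrier plus 0.5 kcal/mol took in at least four in five of these reactions: keep it for a further reaction. Here: 3.2 kcal/mol by the sum, 3.4 kcal/mol by the calculation: 0.2 kcal/mol apart, inside the margin.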